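`C[S@:7](=O)[O:4][CH2:9][C:8]#[C:6]C1CC1`

One position varies: the group on C6. Five groups go there: cyclopropyl, 4-methoxyphenyl, 4-acetylphenyl, 4-(methoxycarbonyl)phenyl and phenyl. I start with one member and read its drawing: `C[S@:7](=O)[O:4][CH2:9][C:8]#[C:6]C1CC1>>C[S@:7](=O)(=[O:4])[C:6](C1CC1)=[C:8]=[CH2:9]`. The chain runs S7, O4, C9, C8, C6. S7 carries a methyl group and a doubly bonded oxygen. O4 sits between S7 and the methylene carbon C9. C8 and C6 share the triple bond. In the product, S7 sits on C6 and O4 belongs to sulfur alone.

So C6-S7 forms and C9-O4 breaks. C8-C9 rises to a double bond. O4-S7 rises to a double bond. C6-C8 is triple in the reactant and double in the product. At the transition state the reacting atoms form a ring of five atoms. All five members make this same change. I fix that and move on.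

What differs? Only the group on C6, and C6 is the carbon that takes up S7. The varied group therefore sits directly on a reacting atom. Cyclopropyl stands apart as drawn: a saturated ring of three carbons. The other four put a benzene ring on C6. Phenyl carries nothing further on that ring. The other three carry one group on the ring carbon opposite the attachment to C6: methoxy in `COc1ccc(C#CCO[S@](C)=O)cc1`, acetyl in `CC(=O)c1ccc(C#CCO[S@@](C)=O)cc1`, methoxycarbonyl in `COC(=O)c1ccc(C#CCO[S@@](C)=O)cc1`. Methoxy joins the ring through oxygen. Acetyl and methoxycarbonyl both join it through a carbonyl carbon. That gives me four sets as drawn: the saturated ring, the bare benzene ring, the oxygen-linked group, the two carbonyl-linked groups.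

Now my questions. How high is the climb for each member? Which of C6-S7 and C9-O4 has come further at the transition state? Does either go along with the climb? I take them in turn.

Energies come first. What follows is electronic energy at ωB97M-V/def2-TZVP on geometries from B3LYP-D3(BJ)/def2-SVP in the gas phase wherever nothing else is named, with each barrier counted from the reactant at its lowest located minimum. The highest barriers in electronic energy above the reactant at its lowest located minimum at ωB97M-V/def2-TZVP//B3LYP-D3(BJ)/def2-SVP in the gas phase in the series are about the same: 34.9 kcal/mol for the 4-methoxyphenyl member and 34.3 kcal/mol for the cyclopropyl member. The two carbonyl-linked groups are next: the barrier in electronic energy above the reactant at its lowest located minimum at ωB97M-V/def2-TZVP//B3LYP-D3(BJ)/def2-SVP in the gas phase for the 4-acetylphenyl member, 27.1 kcal/mol, and that for the 4-(methoxycarbonyl)phenyl member, 27.7 kcal/mol, are about the same. One group remains, and its climb comes to a 28.6 kcal/mol barrier in electronic energy above the reactant at its lowest located minimum at ωB97M-V/def2-TZVP//B3LYP-D3(BJ)/def2-SVP in the gas phase for the phenyl member. For the spread I note a range of 7.8 kcal/mol between the lowest and the highest value of the barrier in electronic energy above the reactant at its lowest located minimum at ωB97M-V/def2-TZVP//B3LYP-D3(BJ)/def2-SVP in the gas phase in the series.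

Now the bonds at the saddle point. Bond orders are Wiberg bond orders in the IAO basis, at B3LYP-D3(BJ)/def2-SVP. Where on the path does the saddle point stand? The transition state is central in all five members.

How far has the new bond C6-S7 come? In rising order of the share of its change in bond order that C6-S7 has made at the transition state: the 4-methoxyphenyl member, 36%, and the cyclopropyl member, 37%, about the same; the phenyl member, 82%, and the 4-acetylphenyl member, 84%, and the 4-(methoxycarbonyl)phenyl member, 85%, about the same. Does that share go along with the barrier?

Among the five members, in every pair that differs in both, the lower barrier in electronic energy above the reactant at its lowest located minimum at ωB97M-V/def2-TZVP//B3LYP-D3(BJ)/def2-SVP in the gas phase goes with the larger share of its change in bond order that C6-S7 has made at the transition state; in one further pair the barrier differs though that share does not.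

Now C9-O4, the bond that breaks. How far has it come? In rising order of the share of its change in bond order that C9-O4 has made at the transition state: the 4-(methoxycarbonyl)phenyl member, 26%, and the 4-acetylphenyl member, 26%, and the phenyl member, 28%, about the same; the 4-methoxyphenyl member, 56%, and the cyclopropyl member, 59%, about the same. Does this share go along with the barrier?

Among the five members, in every pair that differs in both, the lower barrier in electronic energy above the reactant at its lowest located minimum at ωB97M-V/def2-TZVP//B3LYP-D3(BJ)/def2-SVP in the gas phase goes with the smaller share of its change in bond order that C9-O4 has made at the transition state; in one further pair the barrier differs though that share does not.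

I turn to each member on its own. Which of the two bonds is further on inside one molecule? At the transition state of the cyclopropyl member, C9-O4 is further along than C6-S7, and at the transition state of the 4-methoxyphenyl member, C9-O4 is further along than C6-S7. I go on to the remaining three. At the transition state of the phenyl member, C9-O4 is less advanced than C6-S7, and at the transition state of the 4-(methoxycarbonyl)phenyl member, C9-O4 is less advanced than C6-S7. C6-S7 is further along than C9-O4 at the transition state of the 4-acetylphenyl member.

One question is left. How evenly do the bonds change at the saddle point? In rising order of the synchronicity at the transition state: the 4-acetylphenyl member, 0.47, and the 4-(methoxycarbonyl)phenyl member, 0.48, and the phenyl member, 0.51, about the same; the cyclopropyl member, 0.77, and the 4-methoxyphenyl member, 0.79, about the same.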